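Which bonds have to be made in `[N-:5]=[N+:8]=[O:7].COC(OC)/[CH:4]=[CH:3]\C>>COC(OC)[C@H:4]1[N:5]=[N:8][O:7][C@H:3]1C`? Two bonds form, O7-C3 and N5-C4. The two end atoms of `[N-:5]=[N+:8]=[O:7]`, O7 and N5, go to the two carbons of the double bond in `C/[CH:3]=[CH:4]\C(OC)OC`. C3 carries a methyl group, and C4 carries a carbon with two methoxy groups. And what gives way? C3-C4 drops to a single bond, and O7-N8 drops to a single bond. The product `COC(OC)[C@H:4]1[N:5]=[N:8][O:7][C@H:3]1C` holds a ring of five atoms: C3, C4, N5, N8 and O7. At the transition state the reacting atoms also form a ring of five atoms. As drawn, from left to right, this step is a 1,3-dipolar cycloaddition of nitrous oxide to an alkene.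

Now to the open questions. How high is the barrier of this step? And when somebody says "the barrier", which number do they mean, given that one saddle point can be quoted as several correct values? How far apart do those values lie, and in which direction?

Before any number, you need the convention: unless something else is named, an energy here is an electronic energy at ωB97M-V/def2-TZVP on geometries from B3LYP-D3(BJ)/def2-SVP in the gas phase and a barrier is counted from the separated molecules. On that footing, the calculation gives a 26.9 kcal/mol barrier at ωB97M-V/def2-TZVP//B3LYP-D3(BJ)/def2-SVP in the gas phase, in electronic energy, above the separated molecules.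

Now walk through the kinds of energy with me, starting from this bare electronic energy. What happens once you include the zero-point energy? You then have a 28.2 kcal/mol barrier at ωB97M-V/def2-TZVP//B3LYP-D3(BJ)/def2-SVP in the gas phase, in electronic energy with zero-point energy, above the separated molecules. The next kind is enthalpy, and here the saddle point stands at a 27.2 kcal/mol barrier at ωB97M-V/def2-TZVP//B3LYP-D3(BJ)/def2-SVP in the gas phase, in enthalpy, above the separated molecules. Set that beside the bare value: the barrier, counted from the separated molecules, moves by 0.3 kcal/mol when enthalpy takes the place of electronic energy at B3LYP-D3(BJ)/def2-SVP in the gas phase: the two values count as about the same.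

Next comes the quantity that enters the rate constant: the gap between the transition state and the starting molecules at a given temperature, with thermal motion and disorder counted in. What does this kind of energy give for our step? The calculation has a 40.1 kcal/mol barrier at ωB97M-V/def2-TZVP//B3LYP-D3(BJ)/def2-SVP in the gas phase, in free energy (harmonic, 1 atm), above the separated molecules. Put as a shift, the barrier, counted from the separated molecules, rises by 13.2 kcal/mol when free energy (harmonic, 1 atm) takes the place of electronic energy at B3LYP-D3(BJ)/def2-SVP in the gas phase.

How do you handle the low modes? Take them after Grimme and you arrive at a 40.0 kcal/mol barrier at ωB97M-V/def2-TZVP//B3LYP-D3(BJ)/def2-SVP in the gas phase, in free energy (low modes after Grimme, 1 atm), above the separated molecules. Now change the standard state. The harmonic treatment then yields a 38.2 kcal/mol barrier at ωB97M-V/def2-TZVP//B3LYP-D3(BJ)/def2-SVP in the gas phase, in free energy (harmonic, 1 M), above the separated molecules. Keep that standard state, return to the low modes after Grimme, and you reach a 38.1 kcal/mol barrier at ωB97M-V/def2-TZVP//B3LYP-D3(BJ)/def2-SVP in the gas phase, in free energy (low modes after Grimme, 1 M), above the separated molecules.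

And where does the step lead? The path ends with a -2.1 kcal/mol reaction energy at B3LYP-D3(BJ)/def2-SVP in the gas phase, in electronic energy, between the minima at the two ends of the path. The calculation also finds a -8.4 kcal/mol reaction energy at ωB97M-V/def2-TZVP//B3LYP-D3(BJ)/def2-SVP in the gas phase, in electronic energy, between the minima at the two ends of the path.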